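How high is the barrier to turning this amide over? Here is the drawing.

`c12c([n+]([c:3](C)[c:1]([n+]2[O-:7])[C:2](=[O:9])[NH:5][c:4]2cccc[c:8]2C)[O-])cccc1`

The moving part is C2-N5, which joins the carbonyl carbon to the amide nitrogen. The motion is a turn about the carbon-nitrogen bond of an N-aryl amide. C2 hangs on C1 of a six-membered ring with two nitrogens, fused to a benzene ring, and each of those ring nitrogens carries an oxygen; O7 sits on the ring nitrogen bonded to C1. N5 carries H5 and an aryl ring through C4, and C8, beside C4, holds a methyl group. The neural network potential OrbMol v2 gave both geometries and energies.

The forecaster had only the drawing and the motion. The forecaster read C2-N5 as the partial double bond of a secondary anilide, with C4 on the oxygen side at the start and H5 pointing towards the charged oxygen O7, closing a six-membered hydrogen-bonded ring through H5, N5, C2, C1, the ring nitrogen and O7. That strong contact, the forecaster reasoned, deepened the starting minimum, and the turn had to break it while also giving up amide resonance. Sharing of the nitrogen lone pair with the aryl ring pulled the intrinsic cost below that of an alkyl amide, but the ortho methyl twisted that ring and weakened the competition, and the electron-poor acyl group drew the nitrogen's donation into the carbonyl, adding to the cost of twisting. At the saddle the forecaster pictured a pyramidal nitrogen and an amide plane standing roughly perpendicular to where it began, with H5 keeping only a weak trace of its contact with O7. The forecast barrier was the intrinsic cost plus most of the lost contact, and the axis was taken to stretch towards a single bond between a trigonal carbon and a pyramidal nitrogen.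

Now the calculation. The scale is gas-phase electronic energy, from the first minimum. The turn costs a barrier of 14.5 kcal/mol. One initial conformer stands behind the barrier. For the barrier the guess stood at 22.0 kcal/mol, 7.5 kcal/mol too high. The end lies at 0.8 kcal/mol against the start, which counts as level.

Now the path itself. C4 and H5 trade places: C4 is on the side of O9 in the starting form, H5 in the final form. In the starting form the torsion angle O9-C2-N5-C4 is about 0°, at the top of the barrier -114°, in the final form about 175°. At the top of the barrier the dihedral angle O9-C2-N5-H5 comes to 122°; it is about 165° in the starting form and about 10° in the final form. At the top of the barrier both groups on N5 lean away from O9, one on each face of the carbonyl plane. The sum of the three bond angles at N5 reads about 335° at the top of the barrier, against 358° in the starting form and 358° in the final form. Just one of the two ways over the top was calculated. C2-N5 comes to 1.43 Å at the top of the barrier, against 1.35 Å in the starting form and 1.36 Å in the final form. For the axis at the transition state the guess, 1.43 Å, equals what was computed. At the top of the barrier the distance H5···O7 reads 2.1 Å; it is 1.8 Å in the starting form and 3.7 Å in the final form. By this distance, H5 keeps more of its contact with O7 at the saddle than the weak trace the forecaster pictured.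

The two rings take part too. C4-N5 turns as well on the way. The tilt about C4-N5, counted from flat, goes from about 15° in the starting form to about 45° at the top of the barrier and to about 65° in the final form. C2-C1 turns as well on the way. The departure from flat about C2-C1 runs from about 35° through about 55° at the top of the barrier to about 70°. The potential approximates ωB97M-V with def2-TZVPD.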